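The 4-nitrophenyl member starts from `O=[N+]([O-])c1ccc(C[CH2:4][C:7](=O)[CH:2]=[N+:8]=[N-:5])cc1`, the cyclobutyl member from `O=[C:7]([CH:2]=[N+:8]=[N-:5])[CH2:4]CC1CCC1`. In both, C2 bears one hydrogen and the diazo group, with N8 bonded to C2 and N5 at the end. C2 is also bonded to the carbonyl carbon C7, and C7 to the methylene carbon C4.

What differs between the two? C4 carries a second methylene carbon, which has no label. On that carbon sits the changed group: a benzene ring that bears a nitro group in one member, a saturated ring of four carbons in the other. The group stands on no atom that gains or loses a bond. Its point of attachment is the neighbour of C4.

What happens at the reacting atoms? The step as drawn for the 4-nitrophenyl member is `O=[N+]([O-])c1ccc(C[CH2:4][C:7](=O)[CH:2]=[N+:8]=[N-:5])cc1>>[N:5]#[N:8].O=[N+]([O-])c1ccc(C[CH2:4][CH:2]=[C:7]=O)cc1`. C4-C2 forms, C4-C7 breaks and C2-N8 breaks. C4 thus moves from C7 to C2 as nitrogen leaves, C7-C2 rises to a double bond, and N5-N8 rises to a triple bond.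

Does a change next to C4 reach the barrier of this shift, and how far? Unless something else is named, an energy here is an electronic energy at ωB97M-V/def2-TZVP on geometries from B3LYP-D3(BJ)/def2-SVP in the gas phase, and a barrier is counted from the reactant at its lowest located minimum. In the calculation, from the cyclobutyl member to the 4-nitrophenyl member the barrier in electronic energy above the reactant at its lowest located minimum at ωB97M-V/def2-TZVP//B3LYP-D3(BJ)/def2-SVP in the gas phase goes up by 1.5 kcal/mol, from 33.4 kcal/mol to 34.9 kcal/mol.

Now the transition states, and how far each bond has come there. Bond orders are Wiberg bond orders in the IAO basis, at B3LYP-D3(BJ)/def2-SVP. The changed group stands beside C4, and C4 is the atom that moves. The two bonds at C4 are therefore the ones to ask about, each measured against the loss of nitrogen.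

Does the new bond at C4 come further than the C2-N8 cleavage? C2-N8 is further along than C4-C2 at the transition state of the 4-nitrophenyl member, and at the transition state of the cyclobutyl member, C2-N8 is further along than C4-C2.

And the breaking bond at C4, set against the same cleavage? At the transition state of the 4-nitrophenyl member, C2-N8 is further along than C4-C7, and at the transition state of the cyclobutyl member, C4-C7 is less advanced than C2-N8.

How do the two members stand bond by bond, and in how evenly the bonds change? The two members are about the same in the mean share of their change in bond order that the three forming and breaking bonds have made, the share of its change in bond order that C4-C2 has made, the share of its change in bond order that C4-C7 has made, the share of its change in bond order that C2-N8 has made and the synchronicity, all at the transition state.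

Where does the step end? One product in each case is `N#N`; the other is `O=C=CCCc1ccc([N+](=O)[O-])cc1` for the 4-nitrophenyl member and `O=C=CCCC1CCC1` for the cyclobutyl member. The energy of that change comes out as follows in the calculation: the reaction energy in electronic energy between the separate, relaxed molecules of the two sides at ωB97M-V/def2-TZVP//B3LYP-D3(BJ)/def2-SVP in the gas phase for the cyclobutyl member, -32.3 kcal/mol, and that for the 4-nitrophenyl member, -31.7 kcal/mol, are about the same.

One question remains: how do the two barriers stand with the method that supplied the geometries? The barrier in electronic energy above the reactant at its lowest located minimum at B3LYP-D3(BJ)/def2-SVP in the gas phase for the cyclobutyl member, 43.6 kcal/mol, and that for the 4-nitrophenyl member, 44.2 kcal/mol, are about the same.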